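Reading the groups off the drawing: in `[H]/[N:1]=[C:2](/C)O`, C2 carries a methyl group and a hydroxyl group and is double-bonded to N1, and N1 carries one hydrogen. In `C[C:5](O)([OH:3])[CH2:7]O`, C5 carries a methyl group and two hydroxyl groups, one of them O3 with its hydrogen H3, and its fourth bond goes to the methylene carbon C7, which carries a hydroxyl group of its own. The first molecule is the imidic acid form of acetamide, and the second is the hydrate of hydroxyacetone. The whole step as drawn: `[H]/[N:1]=[C:2](/C)O.C[C:5](O)([OH:3])[CH2:7]O>>C[C:5](O)=[O:3].C[C:2](O)([NH2:1])[CH2:7]O`. The bonds that change in this step: a carbon-carbon bond forms, a hydrogen-nitrogen bond forms, a carbon-carbon bond breaks, a hydrogen-oxygen bond breaks, a carbon-oxygen single bond becomes a double bond and a carbon-nitrogen double bond becomes a single bond; the members of its class, steps that start from two molecules, drawn from a public data set and recomputed here, share this pattern. The sorting looks at the changing bonds and at which of them share an atom, at nothing beyond in the molecules; the members hold up to 10 non-hydrogen atoms.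

Now the labels. C7 is bonded to C5 in the diol and bonded to C2 in the product: C7-C5 breaks and C2-C7 forms, so the methylene carbon with its hydroxyl group changes partners. H3 starts on O3 and ends on N1: H3-O3 breaks and N1-H3 forms. C5-O3 rises to a double bond, and C2-N1 drops to a single bond. C2 goes from three neighbours to four, and C5 goes from four neighbours to three. At the saddle point the reacting atoms C2, N1, H3, O3, C5 and C7 form a ring of six atoms. One product is acetic acid, where C5 now has its new double bond to O3. The other has a new carbon-carbon bond at C2, which now bears an amino group, with two hydrogens on N1, beside its methyl and hydroxyl groups.

One level throughout, B3LYP-D3(BJ)/def2-SVP, geometries and harmonic frequencies included; 298.15 K, ideal gases at 1 atm each; in this class two molecules meet at the saddle point; each barrier is taken from the separated molecules. Three terms lead from the electronic barrier to the free energy of activation: zero-point energy, thermal enthalpy, and minus the temperature times the entropy, each as a change. This step's barrier: 54.4 kcal/mol in electronic energy, 65.5 kcal/mol in free energy; the correction is +11.1 kcal/mol. At the saddle point the two partners travel and tumble as one body; the free motion that is lost shows in the entropy term, +12.8 kcal/mol by itself. 129 steps of the class are counted: their median correction is +11.1 kcal/mol, and four of five run from +9.9 kcal/mol to +12.4 kcal/mol; this step's correction lies inside that range. On a further step of the class add 11.1 kcal/mol to the electronic barrier and keep a margin of 1.3 kcal/mol: that held in at least four of five counted steps. 54.4 kcal/mol plus 11.1 kcal/mol makes 65.5 kcal/mol; computed: 65.5 kcal/mol; the gap, 0.0 kcal/mol, lies inside the margin. On the same geometries the more reliable ωB97M-V/def2-TZVP gives this step an electronic barrier of 69.0 kcal/mol.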